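For the reaction `C[C:5]#[N:2].C=C[C:8](C)([NH2:3])[CH3:4]>>C[C:5](=[NH:2])[CH3:4].[H]/[N:3]=[C:8](\C)C=C`, how high is the barrier, and is the transition state early or late? The answer is wanted in the following convention. The RGD1 data set gives the saddle point and the energies: electronic energies at B3LYP-D3/TZVP in the gas phase, each side as the set optimised it, each molecule on its own. Ours, on the set's geometries, are the bond orders (Wiberg, IAO basis) and the IAO charges, at B3LYP-D3(BJ)/def2-SVP. The set assigned the saddle point to this reaction with a trained classifier, and it reports no path followed from it at a DFT level.

The solution begins with the drawn structures. The reactants are the nitrile `C[C:5]#[N:2]` and the amine `C=C[C:8](C)([NH2:3])[CH3:4]`. In the amine, C8 bears the amino nitrogen N3, a vinyl group and two methyl groups, one of which is C4. In the products, C4 sits on the former nitrile carbon C5, and the former H3 sits on N2. Two bonds therefore form, C5-C4 and N2-H3. Two bonds break, C4-C8 and H3-N3. Between the drawings, C8-N3 rises to a double bond, and the triple bond C5-N2 drops to a double bond. The reacting atoms N2, C5, C4, C8, N3 and H3 form a ring of six atoms at the transition state.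

What do the four distances in this ring look like? The optimised saddle point has C5-C4 at 2.18 Å and N2-H3 at 1.68 Å and C4-C8 at 2.59 Å and H3-N3 at 1.05 Å at the transition state.

How far has each bond changed at this geometry? For the methyl carbon, C4-C8 has made 74% of its change in bond order, and C5-C4 has made 38% of its change in bond order. For the hydrogen, H3-N3 has made 20% of its change in bond order, and N2-H3 has made 17% of its change in bond order. On the two breaking bonds: at the transition state, C4-C8 is further along than H3-N3. How evenly do the four bonds share the change? The bond orders yield a synchronicity of 0.67 at the transition state.

Where does the transition state then lie? Over the ring, the four forming and breaking bonds have made 37% of their change in bond order on average at the transition state, and the transition state is early.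

How high is the barrier? The calculation finds a barrier of 67.4 kcal/mol above the separate reactants. The balance between the two sides is a reaction energy of 5.6 kcal/mol. The back reaction has a reverse barrier of 61.8 kcal/mol above the separate products.

The answer: a barrier of 67.4 kcal/mol above the separate reactants at B3LYP-D3/TZVP; an early transition state. A second calculation, at the more reliable ωB97M-V/def2-TZVP//B3LYP-D3(BJ)/def2-SVP and with each molecule at its lowest located minimum, gives this step a forward barrier of 77.9 kcal/mol.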